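`O=[C:8]=[CH:7]F.CC(C)OC[CH:6]=[O:5]>>CC(C)OC[C@@H:6]1[C@@H:7](F)[C:8](=O)[O:5]1`

`O=[C:8]=[CH:7]Br.CC(C)OC[CH:6]=[O:5]>>CC(C)OC[C@H:6]1[C@H:7](Br)[C:8](=O)[O:5]1`

Each of the two reactions drawn here, read from left to right, is a [2+2] cycloaddition of a ketene with a carbonyl compound to a beta-lactone.

The single change between the two structures is the halogen on C7: the fluoro member carries fluorine there, and the bromo member carries bromine. Each ketene is a chain of two carbons, in which C8 is doubly bonded both to C7 and to its own oxygen, while C7 holds one hydrogen beside the halogen. The partner is the same aldehyde in both members: its carbonyl carbon C6, doubly bonded to O5, bears one hydrogen and a methylene group, and that methylene group is linked through an ether oxygen to an isopropyl group. In both members two bonds form, C7-C6 and C8-O5. C7-C8 drops to a single bond, and C6-O5 drops to a single bond. The varied halogen therefore stands directly on a reacting atom, one that gains a bond to C6. Each product is a four-membered lactone ring. Its ring atoms are C6, C7, C8 and O5; C8 remains a carbonyl carbon, C7 bears the halogen, and C6 bears the side chain with the isopropyl ether.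

For either member a barrier is the height above the separated molecules; the numbers compared are barriers at B3LYP-D3(BJ)/def2-SVP in the gas phase; two barriers that lie 1.0 kcal/mol or less apart count as too close to call; the geometries come from B3LYP-D3(BJ)/def2-SVP for both kinds of energy, the harmonic frequencies from the same level; a zero-point-corrected energy holds the electronic energy and the zero-point energy of the harmonic vibrations.

The fluoro member's barrier stands at 6.8 kcal/mol and the bromo member's at 12.7 kcal/mol in electronic energy: the fluoro member has the lower one, by 5.9 kcal/mol.

In the zero-point-corrected energy, the fluoro member has a barrier of 8.6 kcal/mol and the bromo member one of 14.3 kcal/mol; the gap is 5.7 kcal/mol, and the lower barrier is the fluoro member's.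

From electronic energy to the zero-point-corrected energy the fluoro member's barrier moves by +1.8 kcal/mol and the bromo member's by +1.6 kcal/mol; the gap between the two, counted as the bromo member's barrier less the fluoro member's, changes from +5.9 kcal/mol to +5.7 kcal/mol, by 0.2 kcal/mol.

Over 461 counted pairs, made of 357 reactions of this class, the sizes of the moves have these medians: 1.6 kcal/mol for a barrier, 0.1 kcal/mol for a gap; for eight of ten gaps the move is 0.3 kcal/mol or less; of the 338 pairs whose gap is called in electronic energy, the order is kept in the zero-point-corrected energy by 333, turned round by none and too close to call for 5; the count holds this pair too.

For a further pair of this class, carry the gap over from electronic energy to the zero-point-corrected energy unchanged and allow 0.3 kcal/mol, which covers eight cases of ten; the barriers themselves move at least twice as far: 1.6 kcal/mol in the median against 0.1 kcal/mol; how true the harmonic treatment is lies outside these numbers.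

With 0.2 kcal/mol, the move of this pair's gap lies within the 0.3 kcal/mol that eight of ten keep; the pair's order holds: the fluoro member has the lower barrier in electronic energy and in the zero-point-corrected energy.

How often such an estimate holds was counted on some computed cases of the class; for further cases it may hold less often.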